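`F[C@@H:4]1[CH2:8][C:1](c2ccccc2)=[N:2]1`

C8-C4 has to break, and no bond forms between atoms that were unbonded. The other three changes sit in bonds already there: C8-C1 rises to a double bond, N2-C4 rises to a double bond, and C1-N2 drops to a single bond. Whole reaction, for reference: `F[C@@H:4]1[CH2:8][C:1](c2ccccc2)=[N:2]1>>F/[CH:4]=[N:2]\[C:1](c1ccccc1)=[CH2:8]`.

Starting molecule: `F[C@@H:4]1[CH2:8][C:1](c2ccccc2)=[N:2]1`, a ring of four atoms, three carbons and one nitrogen. Going round it, C1 carries the phenyl group and is doubly bonded to N2. N2 has no substituent, only its two ring bonds, and the second of these goes to C4. C4 carries the fluorine and one hydrogen, and it is the one stereocentre as drawn. C8 is a methylene that links C4 back to C1. Note for later: every ring atom is a reacting atom, and the two substituted carbons stand across the ring from each other, each bonded to both N2 and C8.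

Product: `F/[CH:4]=[N:2]\[C:1](c1ccccc1)=[CH2:8]`, an open chain running C4, N2, C1, C8, so the two atoms that were bonded now stand at opposite ends. No group moves and no hydrogen moves. The fluorine stays on C4, which keeps its hydrogen and is no longer a stereocentre. The phenyl group stays on C1, now an interior atom of the chain, and C8 is a terminal methylene. The chain has two double bonds, one on each side of the link between N2 and C1. As drawn, the fluorine and C1 stand on the same side of the double bond at C4.

This reaction's class has a card, which rests on 35 reactions of our own computing; each is, as drawn, a four-electron ring opening of a 1-azetine, and has a path that joins its two ends; all of them are computed here along the path that forms the new stereogenic double bond in the (Z) form, start from a 2-methoxy-1-azetine with a group at position 4, a 2-phenyl-1-azetine with a group at position 4, a 4-methyl-1-azetine with a group at position 2 or a 1-azetine with a group at position 3, and have 11 to 15 non-hydrogen atoms in all. The level is ωB97M-V/def2-TZVP//B3LYP-D3(BJ)/def2-SVP in the gas phase, the energies are electronic, and a barrier counts from the minimum at the reactant end of the path. The card's barriers have a median of 41.9 kcal/mol; eight of ten lie between 37.4 kcal/mol and 43.8 kcal/mol. With each member left out in turn, the median of the others misses its barrier by 1.8 kcal/mol on the mean and comes within two kcal/mol for 69% of them. The card's estimate for this reaction, made without it, comes to 41.8 kcal/mol. Calculated, the barrier is 44.3 kcal/mol. Among the card's barriers this one lies over the upper end of the span that holds eight of ten. At 2.5 kcal/mol too low, the estimate's miss is larger than the card's mean error of 1.8 kcal/mol. At the saddle point, for C8-C4 eight of ten of the card's reactions have 2.15 Å to 2.23 Å, the card estimates 2.16 Å, and the calculation gives 2.13 Å. As judged by how far its bonds have changed, the saddle point is central.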